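A: The forecaster could see the structures, the bonds that change, the level, the medium and what was being asked. It could see no number from the calculation.

B: Then let us look at what it had. What is drawn?

A: This is the reaction: `O(CC(F)(F)F)[C@@:9]([C@@H](NC1C(C(C(C)(C)C)=CC(C=1)=O)=O)CC(C)C)([O-:11])[NH2+:1]CCC.[c:3]1(cccc[nH:4]1)=[O:6]>>C(C[C@H](NC1=CC(=O)C=C(C(C)(C)C)C1=O)[C@:9]([NH:1]CCC)(OCC(F)(F)F)[OH:11])(C)C.c1ccc[c:3]([n:4]1)[OH:6]`

B: Read the left side for me.

A: In the substrate, C9 carries N1, O11, the trifluoroethoxy group and a carbon with a side chain. N1 bears a formal plus charge and O11 a formal minus charge. In the pyridone, N4 bears H4 and O6 is doubly bonded to C3.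

B: And the right side?

A: In the products, O11 bears the former H4, O6 bears the former H1, and N4 has no hydrogen. The bonds O11-H4 and H1-O6 form; N1-H1 and N4-H4 break.

A: In kind, the step is a proton relay by way of 2-pyridone that turns a zwitterionic tetrahedral adduct into the neutral one.

B: How did the forecaster reason from there?

A: The forecaster pictured the pyridone as a shuttle with two functions. The forecaster reasoned that N4 would give H4 to O11 while O6 would take H1 from N1. The forecaster judged O11 to be the strongest base present. The forecaster thought the trifluoroethoxy group would acidify the ammonium.

B: Which hydrogen did it expect to move first?

A: The forecaster expected H4 to move toward O11 first, since that would quench the naked alkoxide. H4 should stand at or past the midpoint between N4 and O11. H1 should stay nearer to N1, but N1-H1 should be noticeably stretched since the ammonium would be acidic.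

B: And the height of the barrier?

A: The forecaster argued that the barrier would mainly reflect reorganising the shuttle and its short contacts.

B: Now the calculation. What kind is it?

A: The neural network potential OrbMol v2 gave both energies and geometries. Gas-phase electronic energy is meant, measured from the path's first minimum, unless noted; at the reactant end the molecules lie together as one complex.

B: Take the bond from N1 to H1.

A: The computation shows N1-H1 at 1.05 Å in the path's first minimum and an N1-H1 distance of 1.16 Å in the transition structure. The forecast of 1.20 Å for N1-H1 turned out 0.04 Å too long.

B: And on the pyridone side?

A: There the optimised structures have N4-H4 of length 1.05 Å at the reactant end and an N4-H4 distance of 1.34 Å at the transition state. The guess of 1.40 Å for N4-H4 ended up 0.06 Å too long.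

B: Set the two breaking bonds side by side.

A: N4-H4 at the saddle, 1.34 Å, is longer than N1-H1, 1.16 Å.

B: What about the two bonds that form?

A: The saddle point has O11-H4 of length 1.16 Å at the saddle and an H1-O6 distance of 1.36 Å at the saddle point. The product side has O11-H4 measuring 0.99 Å at the product end and an H1-O6 distance of 1.00 Å at the end of the path.

B: What else can be read at the transition state?

A: GFN2-xTB provided the bond orders, of Wiberg's kind. For the two bonds that break, the saddle point carries an N1-H1 bond order of 0.59 at the saddle and an N4-H4 bond order of 0.38. For the two that form, it carries an O11-H4 bond order of 0.49 and an H1-O6 bond order of 0.29.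

B: And the two heavy-atom bonds, C9-O11 and O6-C3?

A: Those come to a C9-O11 bond order of 1.12 and an O6-C3 bond order of 1.34.

B: What is the energy balance of the step?

A: The step comes with a reaction energy of -4.3 kcal/mol between the minima at either end, where the products lie together as one complex.

B: How high is the climb?

A: The calculation arrives at a barrier that comes to 4.9 kcal/mol. The blind guess of 3.0 kcal/mol for the barrier ended up 1.9 kcal/mol too low. The path was traced from one starting conformer. The potential stands in for ωB97M-V/def2-TZVPD. To agree with DFT on like steps, the energy of the saddle point was lowered by three tenths of a kcal/mol.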